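Two methyl groups and a cyclobutyl ring sit on or next to the reacting atoms in this drawing: `C/[N:2]=[C:3](\C1CCC1)[C:7](C)=[N+:1]=[N-:9]>>C[n:2]1[c:3](C2CCC2)[c:7](C)[n:1][n:9]1`. As drawn, from left to right, this step is a ring closure of an alpha-diazoimine to a 1,2,3-triazole. The molecule on the left is an open chain, and its backbone reads as five atoms in a row: N2, C3, C7, N1, N9. At one end of that row is the imine, where N2 carries a methyl group and has a double bond to C3. C3 carries the cyclobutyl ring. C7 carries the second methyl group and is the carbon of the diazo unit. In that unit N1 bears a formal plus charge and N9 a formal minus charge, and N9 is the end atom, with N1 as its only partner. The molecule on the right is a five-membered ring with no formal charges, made up of three nitrogens, N1, N2 and N9, and two carbons, C3 and C7. The new bond is N2-N9, which joins the two ends of the chain, nitrogen to nitrogen, and closes the ring. The drawing shows no link between two atoms lost outright. Instead the double bonds stand in new places: N2-C3 and C7-N1 each drop to a single bond, and C3-C7 rises to a double bond. A reaction energy here is the product side's energy less the reactant side's, taken between the reactant and the product, each at its lowest located minimum; the geometries, the harmonic frequencies and the energies all come from one level, B3LYP-D3(BJ)/def2-SVP in the gas phase; in this class one molecule becomes another; free energies are for ideal gases at 298.15 K, each species at 1 atm. The electronic reaction energy of this step, -27.9 kcal/mol, becomes -24.5 kcal/mol in free energy: the correction amounts to +3.4 kcal/mol. The correction splits into +1.3 kcal/mol from zero-point energy and thermal enthalpy and +2.1 kcal/mol from the entropy term. Over all 14,077 computed steps in which one molecule becomes another, whatever their class, none larger than 26 non-hydrogen atoms, the correction has a median of 0.0 kcal/mol, and four in five lie between -1.7 kcal/mol and +2.8 kcal/mol; a step of an unknown class can go by its electronic reaction energy alone, give or take 2.8 kcal/mol. +3.1 kcal/mol is the median correction of 92 counted steps of this one class; four in five of them lie from +2.3 kcal/mol to +3.7 kcal/mol; the step told here stands inside that range. The finer rule puts the reaction energy in free energy of a further step of the class at its electronic reaction energy plus 3.1 kcal/mol, margin 0.8 kcal/mol (how far that range reaches from its median); neither margin says how accurate a reaction energy is at this level: each measures the spread of the correction. Worked on this step, the rule by the count of molecules keeps -27.9 kcal/mol; computed: -24.5 kcal/mol; 3.4 kcal/mol apart, outside the count's margin of 2.8 kcal/mol. With the class known, -27.9 kcal/mol plus 3.1 kcal/mol comes to -24.8 kcal/mol, which leaves 0.3 kcal/mol to the computed -24.5 kcal/mol, inside the class's margin of 0.8 kcal/mol; of the two the class's rule lands nearer.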